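Look at the arrow with me, and at what sits on each end of it: `Fc1cc(F)cc([C:5]([CH2:8][O:6][CH:1]=[CH2:2])=[CH2:9])c1>>Fc1cc(F)cc([C:5](=[CH2:8])[CH2:9][CH2:2][CH:1]=[O:6])c1`. What hangs on the reacting atoms? On the left, O6 bears two carbon groups. One is a vinyl group: C1 is bonded directly to the oxygen, and C2 is its methylene end. The other is C8, a methylene carbon joined to C5. C5 has a double bond to the methylene carbon C9, and it also carries a benzene ring. That ring bears two fluorine atoms, each meta to the point of attachment, and neither stands on a reacting atom. So the one substituent on the reacting atoms, hydrogens aside, is the difluorophenyl group on C5.

Now count along the chain: C2, C1, O6, C8, C5, C9. That makes six atoms in a row, with a double bond at each end and the O6-C8 bond in the middle.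

What does the right side tell you? O6 now stands on C1 alone, as the oxygen of an aldehyde. C8 has become a methylene end doubly bonded to C5, and C9 has become a chain carbon bonded to C2. C1 keeps its one hydrogen, C2, C8 and C9 keep two each, and the difluorophenyl group stays on C5.

Which bonds change, then? O6-C8 breaks. C2-C9 forms and joins the two ends of the chain. C1-O6 rises to a double bond, and C2-C1 drops to a single bond. C8-C5 rises to a double bond, and C5-C9 drops to a single bond. Reactant and product are isomers, with one molecule on each side of the arrow.

What shape do the reacting atoms take on the way? In the calculation, C1, C2, C9, C5, C8 and O6 form a ring of six atoms at the saddle point, a boat.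

How high is the pass to that saddle point?

No structure was relaxed in a solvent: each number there rests on single points at the gas-phase geometries and is set against the gas phase; energies are electronic, at B3LYP-D3(BJ)/def2-SVP, the barrier counted from the minimum at the reactant end of the path; 0.5 kcal/mol or less counts as about the same. For this step the calculation finds a barrier of 30.6 kcal/mol in the gas phase. In the conductor-like model acetonitrile lowers the barrier by 1.2 kcal/mol and toluene lowers it by 0.6 kcal/mol. In SMD acetonitrile lowers the barrier by 1.5 kcal/mol and toluene lowers it by 1.1 kcal/mol. The conductor-like model and SMD lie within 0.5 kcal/mol of each other in the barrier, for each solvent. By charge is meant the IAO charge. The labelled atoms, as drawn, are C1, C2 and O6 on the one side and C5, C8 and C9 on the other: at them C2-C9 forms, O6-C8 breaks, C1-O6 and C8-C5 rise to double bonds, and C2-C1 and C5-C9 drop to single bonds. Signs aside, the labelled atoms bear 0.12 e more charge at the transition state than at the reactant end of the path. Take 100 steps computed alike whose labelled atoms bear over 0.10 e more charge, signs aside, at the transition state: acetonitrile in the conductor-like model lowers the barrier in 64 of them, leaves it about the same in 20 and raises it in 16; this step is among the 64 with the lower barrier; in SMD acetonitrile lowers this step's barrier.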